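Put yourself in the forecaster's seat and look at the structures on the board: `CC(=O)[CH:5]=[N+:8]=[N-:9].CCO[C:2]1=[CH:4]CCC1>>CCO[C@:2]12CCC[C@H:4]1[N:9]=[N:8][C@@H:5]2C(C)=O`. The forecaster thought these two molecules were well matched in a push-pull sense. The step drawn here, read from left to right, is a 1,3-dipolar cycloaddition of a diazo compound to an alkene. Partner A is `CC(=O)[CH:5]=[N+:8]=[N-:9]`, which bears C5, N8 and N9, and partner B is `CCO[C:2]1=[CH:4]CCC1`, which bears C2 and C4.

What can you read straight off the drawing? The ethoxy group sits on C2, and C2 carries a double bond to C4 inside the ring of partner B. The ketone sits on C5, the carbon end of the diazo unit. N9 stands at the other end of that unit, with N8 between them. Two bonds form, C5-C2 and N9-C4, and C2-C4 and C5-N8 each drop to a single bond. The two partners close into a fused bicycle, and its new ring holds a nitrogen-nitrogen double bond.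

What should each group do? The forecaster reasoned that the ethoxy group would make C4 the electron-rich end of the alkene and leave C2 as the carbon bearing the positive charge in a polarised picture. It reasoned that the ketone would withdraw from C5 and make N9 the electrophilic end of the dipole. The main orbital interaction should then be C4 reaching toward N9. The forecaster expected a short N9-C4 contact at the transition state, and it expected a clearly longer C5-C2 contact. The forecaster judged the transition state to be central, since one bond should be largely made while the other should have barely begun. The forecaster expected that a strong donor meeting a good acceptor would keep the barrier from the complex of the two partners down.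

Now turn to the calculation. Start with the path itself: the path runs in one stage. What does the saddle point look like? Take the two carbons of the new carbon-carbon bond. The optimised structure has a C5-C2 distance of 2.30 Å at the transition state. The forecast of 2.55 Å for C5-C2 was 0.25 Å too long. Now look across the ring at the other contact. The same structure has an N9-C4 distance of 2.05 Å. The forecast of 2.05 Å for N9-C4 was exactly right, which counts as a hit. How much distance remains to cover? The finished bicycle has a C5-C2 distance of 1.56 Å at the product end of the path and an N9-C4 distance of 1.48 Å.

Distances alone leave you guessing about the electrons, so let us bring in two further quantities. For these, the charges are IAO charges and the bond orders are of Wiberg's kind, in the IAO basis, at B3LYP-D3(BJ)/def2-SVP. The saddle point carries a bond order of 0.33 for C5-C2 at the transition state and a bond order of 0.44 for N9-C4. In the old framework of the two partners, the same structure has a bond order of 1.16 for C5-N8, a bond order of 1.35 for C2-C4 and a bond order of 2.24 for N8-N9. How far along is the step at this point? C5-C2 has made 35% of its change in bond order, and N9-C4 has made 44% of its change in bond order. The two forming bonds have made 40% of their change in bond order on average. The blind forecast that the transition state would be central does not hold: the transition state is early.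

What do the charges do at the carbons? The path has -0.29 e on C5 at the reactant end of the path and -0.22 e on C5 at the transition state. Its companion across the ring has -0.26 e on C4 at the reactant end of the path and -0.19 e on C4 at the transition state.

Now for the energy of all this. Unless the sentence names something else, read every energy as enthalpy at M06-2X/def2-TZVP on geometries from B3LYP-D3(BJ)/def2-SVP in the gas phase and every barrier as measured from the complex of the two partners. The two ends of the path come up now. The calculation gives a reaction energy of -11.4 kcal/mol in enthalpy between the minima at the two ends of the path at M06-2X/def2-TZVP//B3LYP-D3(BJ)/def2-SVP in the gas phase. What does it cost to bend each molecule into its saddle-point shape? The electronic distortion energy of partner A at B3LYP-D3(BJ)/def2-SVP in the gas phase, 30.7 kcal/mol, is larger than that of partner B, 12.7 kcal/mol. Set against these stands an electronic interaction energy of -27.1 kcal/mol between the two distorted partners at the transition state at B3LYP-D3(BJ)/def2-SVP in the gas phase. The 30.7 kcal/mol of electronic energy to distort partner A, the 12.7 kcal/mol of electronic energy to distort partner B and the electronic interaction energy of -27.1 kcal/mol between them add up to the barrier of 16.3 kcal/mol in electronic energy above the separated molecules at B3LYP-D3(BJ)/def2-SVP in the gas phase.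

How high is the climb, then? The calculation arrives at a barrier that comes to 31.4 kcal/mol in enthalpy above the complex of the two partners at M06-2X/def2-TZVP//B3LYP-D3(BJ)/def2-SVP in the gas phase. The blind forecast of 16.0 kcal/mol for the barrier in enthalpy above the complex of the two partners at M06-2X/def2-TZVP//B3LYP-D3(BJ)/def2-SVP in the gas phase was 15.4 kcal/mol too low.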